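What the forecaster could see were the structures, the bonds that change and the question put to it; what it could not see was any number of the calculation. The structures are these: `O=S(N)(c1ccc(NS(c2c(scc2)[C@]([NH2+:7]CCC)(OCC(F)(F)F)[O-:4])(=O)=O)cc1)=O.c1cc[nH:2][c:6](=[O:1])c1>>O(CC(F)(F)F)[C@@]([OH:4])([NH:7]CCC)c1c(ccs1)S(=O)(=O)Nc1ccc(cc1)S(=O)(N)=O.[c:6]1([OH:1])[n:2]cccc1`. The drawing shows a proton relay by way of 2-pyridone that turns a zwitterionic tetrahedral adduct into the neutral form.

What can be read off the drawing? In the reactant O4 carries the negative charge and N7 the positive one, and H7 is one of the two hydrogens on N7. The pyridone holds H2 on N2, and O1 is its carbonyl oxygen. O4-H2 and H7-O1 form; N7-H7 and N2-H2 break. In the product O4 bears the former H2, N7 carries no charge, and O1 bears the former H7 on a ring whose N2 has no hydrogen.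

How high should the barrier be? The forecaster reasoned that the charge-separated adduct should be poorly stabilised. It expected neutralising that adduct to release energy. It reasoned that the alkoxide should be a strong base and that the ammonium hydrogen should be acidic. The heavy atoms should stay nearly in place. Only light atoms should move, so the forecaster expected an easy step.

Where should the two hydrogens stand at the transition state? The forecaster pictured both transfers within one cyclic array. It reasoned that the alkoxide at O4 should be the strongest driving force. It argued that the pyridone ring could spread the developing negative charge over N2 and O1. The forecaster concluded that H2 should stand past the midpoint towards O4, while H7 should remain behind until O1 became basic. N2-H2 should be stretched hard, and O4-H2 should be only a little beyond a finished hydroxyl bond.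

Where do the numbers come from? Both geometries and energies rest on the neural network potential OrbMol v2. Numbers mean gas-phase electronic energy, measured from the reactant-side minimum, if nothing else is said; at the reactant end the molecules lie together as one complex.

What is the barrier, then? The step as drawn has a 7.2 kcal/mol barrier. The blind forecast of 3.0 kcal/mol for the barrier ended up 4.2 kcal/mol too low. The same step carries a 1.0 kcal/mol reaction energy, from one end of the path to the other, the products staying together as one complex. The path was followed from one initial conformer.

How much of each bond is there at the transition state? Bond orders are of Wiberg's kind, by GFN2-xTB. Around H7 the computation shows a bond order of 0.34 for N7-H7 at the transition state beside a bond order of 0.53 for H7-O1. Around H2 it has a bond order of 0.55 for N2-H2 beside a bond order of 0.33 for O4-H2. In the ring the same picture carries a bond order of 1.28 for O1-C6.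

What do the lengths say of H7? The reactant has N7-H7 measuring 1.05 Å at the reactant end, and the computed saddle point has N7-H7 of length 1.37 Å at the saddle point. At O1, the saddle point shows H7-O1 at 1.15 Å in the transition structure, and the product has H7-O1 measuring 1.00 Å at the product end of the path.

And H2? The calculation places N2-H2 measuring 1.04 Å at the path's reactant end, and the saddle point shows N2-H2 of length 1.19 Å in the transition structure. The guess of 1.40 Å for N2-H2 ended up 0.21 Å too long. At O4, the product has O4-H2 of length 1.00 Å in the path's last minimum, and the saddle point shows O4-H2 of length 1.30 Å in the transition structure. The forecast of 1.12 Å for O4-H2 ended up 0.18 Å too short. The potential imitates ωB97M-V in def2-TZVPD. The energy of the saddle point was lowered by three tenths of a kcal/mol, a shift fitted to DFT on related steps.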